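The bonds that have to be made and broken are read from the labelled reaction `CCS[C@H]1C[C@@H:5]2[N:7]=[N:4][C@@:8]1(C)[N:2]=[N:9]2>>CCS[C@H]1C[CH:5]=[N:7][N:4]=[C:8]1C.[N:9]#[N:2]`. As drawn, from left to right, this step is a retro-Diels-Alder loss of dinitrogen from the bicyclic adduct of an azine and an alkene. C8-N2 and N9-C5 break, and no pair of atoms that stands unbonded on the left is joined on the right. C8-N4 rises to a double bond, and C5-N7 rises to a double bond. N7-N4 drops to a single bond, and N2-N9 rises to a triple bond. In the reactant, C5 and C8 are the bridgeheads, linked by three bridges of two atoms each: N7 and N4, N9 and N2, and a pair of carbons. That carbon bridge consists of a methylene group bonded to C5 and a ring carbon bonded to C8 that bears the ethylthio group. C5 bears N7 and N9, and C8 bears N4 and N2, so each bridgehead holds two nitrogens. C5 also carries one hydrogen, and C8 carries a methyl group. Two molecules stand on the product side. One is dinitrogen, made of N9 and N2. The other is a monocyclic molecule whose six-membered ring holds four carbons and two adjacent nitrogens. C5 and C8 are stereocentres in the reactant; in the ring of the product, each is a doubly bonded carbon with no stereo mark. Reaction energies are differences between the separate, relaxed molecules of the two sides; the energies are electronic, in the gas phase; only the level of the energy changes: the geometries are those of B3LYP-D3(BJ)/def2-SVP. The reaction energy of this step is -39.2 kcal/mol at M06-2X/def2-TZVP, -37.0 kcal/mol at ωB97M-V/def2-TZVP; the shift is +2.2 kcal/mol. For this class (538 counted steps), the median shift is +2.1 kcal/mol and eight of ten fall between +1.8 kcal/mol and +2.5 kcal/mol; this step is among those counted and lies inside that span. As to a further step of the class, its reaction energy at M06-2X/def2-TZVP plus 2.1 kcal/mol stands for the one at ωB97M-V/def2-TZVP, allowing 0.4 kcal/mol (how far the span above reaches from its median); it is the shift's spread that the margin measures: how near either level comes to the true value is another matter. Worked on this step, -39.2 kcal/mol plus 2.1 kcal/mol makes -37.1 kcal/mol, where ωB97M-V/def2-TZVP gives -37.0 kcal/mol; the difference, 0.1 kcal/mol, is inside the margin.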